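`C[CH2:8][OH:6].C[C:3](C)=[N:4]c1cccnc1`

How do two hydrogens get from this alcohol to this imine, and how high is the barrier on the way?

Begin with the groups around the reacting atoms. In the alcohol, C8 bears a methyl group, the oxygen O6 and the hydrogen H8, and O6 bears H6. In the imine, C3 bears two methyl groups and is joined by a double bond to N4, and N4 bears a pyridine ring. The step as drawn is `C[CH2:8][OH:6].C[C:3](C)=[N:4]c1cccnc1>>C[CH:8]=[O:6].C[CH:3](C)[NH:4]c1cccnc1`. Two bonds form, H8-C3 and H6-N4, and two break, H8-C8 and O6-H6. In the drawing, C8-O6 rises to a double bond and C3-N4 drops to a single bond.

The step drawn here, read from left to right, is an uncatalysed transfer of two hydrogens from an alcohol to an imine.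

What should one expect from these structures alone? The forecaster reasoned that breaking the carbon-hydrogen bond at C8 would be the costly event with no acid, base or metal present. It judged that the two methyl groups on C3 would make that carbon a poorer hydride acceptor. It reasoned that H6 could not run far ahead of H8 without building charge. The forecaster thought the overall change would be close to thermoneutral, and it expected a transition state roughly midway between the two sides. The forecaster argued that H8-C8 would change before H8-C3. The two transfers should be coupled in one passage with no intermediate on the way.

Now the calculation. The level is B3LYP-D3(BJ)/def2-SVP in the gas phase, the energies are given in electronic energy and a barrier is counted from the complex of the two partners, unless something else is named. The bond orders are of Wiberg's kind, in the IAO basis and the charges are IAO charges.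

What shape does the path take? The blind forecast that the path would run in one stage holds: the path runs in one stage.

Keep your eye on H8 and H6, and on the four bonds that carry them: H8-C3, H6-N4, H8-C8 and O6-H6. 3% into the stretch of the path in which the bonds change, the electronic energy at B3LYP-D3(BJ)/def2-SVP in the gas phase stands at 11.4 kcal/mol above the complex of the two partners; H8-C3 is 1.92 Å long (bond order 0.04), H6-N4 is 1.62 Å long (0.15), H8-C8 is 1.10 Å long (0.90), O6-H6 is 0.99 Å long (0.72).

Where does the transition state lie? The transition state is reached at 38% of the stretch of the path in which the bonds change.

How far have the four bonds moved at that point? The blind forecast that the transition state would be central holds: at the transition state the four forming and breaking bonds stand, on average, at 51% of their change in bond order; under 40% counts as early and over 60% as late, so it is central; the per cent of the stretch measures something else, the place on the way.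

How high does the energy stand there? The calculation finds a barrier that comes to 37.0 kcal/mol in electronic energy above the complex of the two partners at ωB97M-V/def2-TZVP//B3LYP-D3(BJ)/def2-SVP in the gas phase. Beside it stands a barrier that comes to 30.3 kcal/mol in electronic energy above the complex of the two partners at B3LYP-D3(BJ)/def2-SVP in the gas phase. The blind forecast of 40.0 kcal/mol for the barrier in electronic energy above the complex of the two partners at B3LYP-D3(BJ)/def2-SVP in the gas phase turned out 9.7 kcal/mol too high.

Do the bonds change together or one after the other? H8-C8 reaches half of its change at 43% of the stretch of the path in which the bonds change, and H8-C3 reaches half of its change at 44% of that stretch. The blind forecast that H8-C8 would change before H8-C3 along the path stays open: the calculation does not settle it.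

Now read H8-C3 and H6-N4 again beyond the transition state, with H8-C8 and O6-H6 beside them. 98% into the stretch of the path in which the bonds change, the electronic energy at B3LYP-D3(BJ)/def2-SVP in the gas phase stands at 8.2 kcal/mol above the complex of the two partners; H8-C3 is 1.11 Å long (bond order 0.87), H6-N4 is 1.02 Å long (0.86), H8-C8 is 1.92 Å long (0.05), O6-H6 is 1.93 Å long (0.04). The path goes on beyond the point at 98% of that stretch: the energy there is still 12.1 kcal/mol above the minimum at the product end of the path. Next comes a reaction energy that comes to -3.9 kcal/mol in electronic energy between the minima at the two ends of the path at B3LYP-D3(BJ)/def2-SVP in the gas phase. At this level and between these minima, the overall change lies on the downhill side of the forecaster's guess that it would be close to thermoneutral.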